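`F[C:7]([CH:9]=[CH2:6])=[CH2:4].CNC(=O)[CH:5]=[CH2:3]`

Let us put the bond changes on the board. C6-C3 forms and C4-C5 forms; those are the two new bonds. C6-C9, C7-C4 and C3-C5 each drop to a single bond, and C9-C7 rises to a double bond. The partners are the fluorinated diene `F[C:7]([CH:9]=[CH2:6])=[CH2:4]` and the acrylamide `CNC(=O)[CH:5]=[CH2:3]`. The fluorine stands on C7, and the methylamide group stands on C5. In the product `CNC(=O)[C@@H:5]1[CH2:4][C:7](F)=[CH:9][CH2:6][CH2:3]1` a six-membered carbocycle has closed, and C5 is now joined to C4, the methylene neighbour of the fluorine-bearing carbon.

At the saddle point the reacting atoms form a ring of six, the diene is s-cis, and the approach is exo. We located this saddle point, and the minima on both sides, at B3LYP-D3(BJ)/def2-SVP. Every other level we bring in is a single point on those structures.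

Now we need a convention: energies are given in electronic energy at B3LYP-D3(BJ)/def2-SVP in the gas phase, unless something else is named, and a barrier is counted from the separated molecules.

What is open? How high is the barrier at the geometry's own level? What does going to each other level do to it? We take the shifts one at a time, going through the names in turn.

We begin with the change of functional at the same basis set: set against B3LYP-D3(BJ)/def2-SVP, PBE0-D3(BJ)/def2-SVP//B3LYP-D3(BJ)/def2-SVP lowers the barrier, counted from the separated molecules, by 2.0 kcal/mol, both in electronic energy in the gas phase. Next we write the triple-zeta entry under it: set against B3LYP-D3(BJ)/def2-SVP, PBE0-D3(BJ)/def2-TZVP//B3LYP-D3(BJ)/def2-SVP moves the barrier, counted from the separated molecules, by 0.2 kcal/mol, which counts as about the same, both in electronic energy in the gas phase. Then we turn to the Minnesota entry: set against B3LYP-D3(BJ)/def2-SVP, M06-2X/6-311+G(d,p)//B3LYP-D3(BJ)/def2-SVP raises the barrier, counted from the separated molecules, by 3.9 kcal/mol, both in electronic energy in the gas phase. With the same basis set and the range-separated functional, set against B3LYP-D3(BJ)/def2-SVP, ωB97X-D/6-311+G(d,p)//B3LYP-D3(BJ)/def2-SVP raises the barrier, counted from the separated molecules, by 5.6 kcal/mol, both in electronic energy in the gas phase. The final line of this column is this: set against B3LYP-D3(BJ)/def2-SVP, ωB97X-D/def2-TZVP//B3LYP-D3(BJ)/def2-SVP raises the barrier, counted from the separated molecules, by 6.8 kcal/mol, both in electronic energy in the gas phase.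

With the shifts on the board, we write the barriers themselves beside them. For the geometry's own level the calculation gives an 11.9 kcal/mol barrier in electronic energy above the separated molecules at B3LYP-D3(BJ)/def2-SVP in the gas phase. Under it we enter a 9.9 kcal/mol barrier in electronic energy above the separated molecules at PBE0-D3(BJ)/def2-SVP//B3LYP-D3(BJ)/def2-SVP in the gas phase. The following line holds a 12.2 kcal/mol barrier in electronic energy above the separated molecules at PBE0-D3(BJ)/def2-TZVP//B3LYP-D3(BJ)/def2-SVP in the gas phase. Then comes a 15.9 kcal/mol barrier in electronic energy above the separated molecules at M06-2X/6-311+G(d,p)//B3LYP-D3(BJ)/def2-SVP in the gas phase. Beneath that we have a 17.5 kcal/mol barrier in electronic energy above the separated molecules at ωB97X-D/6-311+G(d,p)//B3LYP-D3(BJ)/def2-SVP in the gas phase. The column closes with an 18.7 kcal/mol barrier in electronic energy above the separated molecules at ωB97X-D/def2-TZVP//B3LYP-D3(BJ)/def2-SVP in the gas phase.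

And what does ring closure return? At the geometry's own level we find a reaction energy of -46.7 kcal/mol in electronic energy between the separate, relaxed molecules of the two sides at B3LYP-D3(BJ)/def2-SVP in the gas phase. The single points then yield a reaction energy of -57.1 kcal/mol in electronic energy between the separate, relaxed molecules of the two sides at PBE0-D3(BJ)/def2-SVP//B3LYP-D3(BJ)/def2-SVP in the gas phase. After it stands a reaction energy of -51.3 kcal/mol in electronic energy between the separate, relaxed molecules of the two sides at PBE0-D3(BJ)/def2-TZVP//B3LYP-D3(BJ)/def2-SVP in the gas phase. The fourth entry is a reaction energy of -47.2 kcal/mol in electronic energy between the separate, relaxed molecules of the two sides at M06-2X/6-311+G(d,p)//B3LYP-D3(BJ)/def2-SVP in the gas phase. Below it we note a reaction energy of -49.0 kcal/mol in electronic energy between the separate, relaxed molecules of the two sides at ωB97X-D/6-311+G(d,p)//B3LYP-D3(BJ)/def2-SVP in the gas phase. Our closing entry is a reaction energy of -47.6 kcal/mol in electronic energy between the separate, relaxed molecules of the two sides at ωB97X-D/def2-TZVP//B3LYP-D3(BJ)/def2-SVP in the gas phase.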